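I start with what hangs on the reacting atoms in `C[N-:6][N+:7]#[C:9]c1ccccc1.CC[C:8]#[CH:4]>>CC[c:8]1[n:6](C)[n:7][c:9](-c2ccccc2)[cH:4]1`. On the left-hand partner, N6 carries a methyl group and the formal minus charge, N7 carries the formal plus charge, and C9 carries a phenyl ring. On the alkyne, C8 carries an ethyl group and C4 is the terminal carbon with its hydrogen. In the product, the ethyl group sits on the ring carbon bonded to the nitrogen with the methyl group. The phenyl ring stays on C9, and C4 with its hydrogen lies between those two substituted carbons. Two new bonds are needed: C9-C4 forms and N6-C8 forms. The product is a five-membered ring with two neighbouring nitrogens. The step drawn here, read from left to right, is a 1,3-dipolar cycloaddition of a nitrile imine to an alkyne.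

The saddle point and the minima on both sides were optimised at B3LYP-D3(BJ)/def2-SVP, and at the saddle point the reacting atoms form a ring of five atoms. Every other level here is a single point on those same structures. How high is the barrier on these structures, how much energy separates the two ends of the path, and how much do those answers depend on the level I pick? Unless the sentence names something else, read every energy as electronic energy at B3LYP-D3(BJ)/def2-SVP in the gas phase and every barrier as measured from the complex of the two partners.

At the level of the geometry itself, the calculation has a barrier of 12.0 kcal/mol above the complex of the two partners, in electronic energy at B3LYP-D3(BJ)/def2-SVP in the gas phase. Across the whole path it has a reaction energy that comes to -104.6 kcal/mol between the minima at the two ends of the path, in electronic energy at B3LYP-D3(BJ)/def2-SVP in the gas phase.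

Now I swap the basis set and use B3LYP-D3(BJ)/6-31G(d). This single point brings a barrier of 11.4 kcal/mol above the complex of the two partners, in electronic energy at B3LYP-D3(BJ)/6-31G(d)//B3LYP-D3(BJ)/def2-SVP in the gas phase. For the two ends of the path, it brings a reaction energy that comes to -104.0 kcal/mol between the minima at the two ends of the path, in electronic energy at B3LYP-D3(BJ)/6-31G(d)//B3LYP-D3(BJ)/def2-SVP in the gas phase. In electronic energy in the gas phase, the change from B3LYP-D3(BJ)/def2-SVP to B3LYP-D3(BJ)/6-31G(d)//B3LYP-D3(BJ)/def2-SVP moves the barrier, counted from the complex of the two partners, by 0.6 kcal/mol: the two values count as about the same.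

Next I keep that basis set and change the functional, which gives M06-2X/6-31G(d). Here the saddle point lies at a barrier of 12.6 kcal/mol above the complex of the two partners, in electronic energy at M06-2X/6-31G(d)//B3LYP-D3(BJ)/def2-SVP in the gas phase. The path as a whole comes to a reaction energy that comes to -111.8 kcal/mol between the minima at the two ends of the path, in electronic energy at M06-2X/6-31G(d)//B3LYP-D3(BJ)/def2-SVP in the gas phase. In electronic energy in the gas phase, the change from B3LYP-D3(BJ)/def2-SVP to M06-2X/6-31G(d)//B3LYP-D3(BJ)/def2-SVP moves the barrier, counted from the complex of the two partners, by 0.6 kcal/mol: the two values count as about the same. Outside that comparison, ωB97M-V/def2-TZVP, which benchmarks usually find more accurate, gives this step a reaction energy of -108.8 kcal/mol on the same geometries.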